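`COc1cccc([C:7]2=[CH:6][CH:2]=[CH:5][CH2:9][S:8]2)c1`

S8-C9 is the one bond to be broken, and S8-C7, C6-C7, C2-C6, C5-C2 and C9-C5 are the bonds whose drawn order has to change, as the reaction shows: `COc1cccc([C:7]2=[CH:6][CH:2]=[CH:5][CH2:9][S:8]2)c1>>COc1cccc([C:7](/[CH:6]=[CH:2]\[CH:5]=[CH2:9])=[S:8])c1`. The step drawn here, read from left to right, is a six-electron ring opening of a 2H-thiopyran, in which the bond from sulfur to the saturated ring carbon breaks, to an open-chain thiocarbonyl compound with a cis middle double bond.

The reactant is a six-membered ring of one sulfur atom and five carbon atoms, and it holds two double bonds. These lie between C7 and C6 and between C5 and C2, with a single bond between C2 and C6. S8 is bonded to C7 and C9 and carries no further group. C7 bears the one substituent, a phenyl ring with a methoxy group meta to the point of attachment. C6, C2 and C5 each carry one hydrogen, and C9 is a ring methylene. The product is an open chain with sulfur at one end and a methylene at the other. S8-C7 rises to a double bond, which leaves S8 terminal and joined to C7 alone. C6-C7 drops to a single bond, and C2-C6 rises to a double bond. C5-C2 drops to a single bond, and C9-C5 rises to a double bond, which makes C9 a terminal methylene on C5.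

Reaction energies are differences between the reactant and the product, each at its lowest located minimum; the comparison is of electronic energies in the gas phase; both levels are run on one set of geometries, from B3LYP-D3(BJ)/def2-SVP. The reaction energy of this step is 15.2 kcal/mol at B3LYP-D3(BJ)/def2-SVP, 20.5 kcal/mol at ωB97M-V/def2-TZVP: a shift of +5.3 kcal/mol. Among the 290 steps counted for this class, the shift has its median at +5.6 kcal/mol; +3.8 kcal/mol to +7.0 kcal/mol holds eight of ten; this step, one of those counted, lies inside that span. For a further step of this class, the class's rule gives its reaction energy at ωB97M-V/def2-TZVP as the one at B3LYP-D3(BJ)/def2-SVP plus 5.6 kcal/mol, with a margin of 1.8 kcal/mol (how far the span above reaches from its median); the margin is on the shift between the two levels alone, not on how accurate either level is. On this step: 15.2 kcal/mol plus 5.6 kcal/mol gives 20.8 kcal/mol; at ωB97M-V/def2-TZVP the calculation gives 20.5 kcal/mol; 0.3 kcal/mol apart, inside the margin.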